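`C=C[N:9]=[N+:1]=[N-:6].C[C:5]#[C:7]c1ccccn1`

Five atoms form the ring in which the bonds change, N9, N1 and N6 of the azide with C5 and C7 of the alkyne, in the vinyl member `C=C[N:9]=[N+:1]=[N-:6].C[C:5]#[C:7]c1ccccn1>>C=C[n:9]1[n:1][n:6][c:7](-c2ccccn2)[c:5]1C` and in the ethyl member `CC[N:9]=[N+:1]=[N-:6].C[C:5]#[C:7]c1ccccn1>>CC[n:9]1[n:1][n:6][c:7](-c2ccccn2)[c:5]1C`. Two bonds form, N9-C5 and N6-C7. C5 carries the methyl group and C7 the pyridine ring in each reaction, and the two reactions differ in one group alone, the one on N9. That group stands directly on an atom that gains a bond. N6 stands at the opposite end of the azide chain, with N1 between it and N9.

Several questions are open. What does exchanging vinyl for ethyl do to the barrier? Does the new bond at N9 respond at the transition state, and what happens at N6? How evenly do the two bonds change, and where does the step end?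

The barrier comes up for discussion here. The setting, unless another is named: electronic energy, ωB97M-V/def2-TZVP//B3LYP-D3(BJ)/def2-SVP, the gas phase, with a barrier measured from the separated molecules. For the two members, the barrier in electronic energy above the separated molecules at ωB97M-V/def2-TZVP//B3LYP-D3(BJ)/def2-SVP in the gas phase of the ethyl member and that of the vinyl member lie 1.0 kcal/mol apart, which counts as about the same.

The saddle point of each member can now be examined, beginning at the atom that carries the altered group. In the optimised structures, N9-C5 at the transition state of the ethyl member, 2.23 Å, is shorter than that bond at the transition state of the vinyl member, 2.29 Å. At the opposite end of the azide chain, N6-C7 at the transition state of the ethyl member, 2.24 Å, is longer than that bond at the transition state of the vinyl member, 2.20 Å. Within each member, the two distances stand as follows: N6-C7 at the transition state of the vinyl member, 2.20 Å, is shorter than N9-C5, 2.29 Å, and N9-C5 at the transition state of the ethyl member, 2.23 Å, and N6-C7, 2.24 Å, are about the same.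

Distances give one measure of these structures, and bond orders give another. The bond orders are of Wiberg's kind, in the IAO basis, at B3LYP-D3(BJ)/def2-SVP. How far has each new bond come? At the transition state of the vinyl member, N6-C7 and N9-C5 are about equally far along, and N6-C7 and N9-C5 are about equally far along at the transition state of the ethyl member. Taking the pair as a unit, the mean share of their change in bond order that the two forming bonds have made at the transition state of the vinyl member, 20%, and that at the transition state of the ethyl member, 20%, are about the same, and the transition state is early in both members. On the evenness of the bond changes, the calculation shows that the synchronicity at the transition state of the ethyl member, 0.98, is larger than that at the transition state of the vinyl member, 0.91.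

The step ends at the ring drawn on the product side, with the vinyl or ethyl group still on N9. Between the two ends of the step, the reaction energy in electronic energy between the separate, relaxed molecules of the two sides at ωB97M-V/def2-TZVP//B3LYP-D3(BJ)/def2-SVP in the gas phase for the vinyl member, -75.6 kcal/mol, is higher than that for the ethyl member, -79.3 kcal/mol. For the method that supplied the geometries, the calculation has it that the barrier in electronic energy above the separated molecules at B3LYP-D3(BJ)/def2-SVP in the gas phase for the vinyl member, 15.1 kcal/mol, and that for the ethyl member, 14.9 kcal/mol, are about the same.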